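`CC(C)[C:1]([CH-:2][N+:3]#[C:6]C)=[C:5](C)[CH3:10]`

H10-C10 has to break and H10-C6 has to form: that pair of bonds defines this step, in which one hydrogen moves between two carbon atoms. The reaction as drawn is `CC(C)[C:1]([CH-:2][N+:3]#[C:6]C)=[C:5](C)[CH3:10]>>CC(C)/[C:1](=[CH:2]/[N:3]=[CH:6]/C)[C:5](C)=[CH2:10]`. The step drawn here, read from left to right, is a [1,6] shift of hydrogen from a methyl group, cis to the dipole on the far carbon of the vinyl group, to the nitrile carbon of a C-vinyl nitrile ylide, giving a 2-azatriene.

Reading the left side of the drawing atom by atom, C10 is the methyl carbon that carries H10, and it stands on C5. C5 also bears a second methyl group and is double-bonded to C1. C1 bears an isopropyl group and is joined to C2, a carbon with one hydrogen and the formal negative charge. Next to C2 stands N3 with the formal positive charge, triple-bonded to C6, and C6 bears a methyl group. The chain from C10 to C6 runs over six atoms: C10, C5, C1, C2, N3 and C6.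

On the right side the formal charges are gone. C5-C10 rises to a double bond, C1-C2 rises to a double bond, and C5-C1 drops to a single bond. C6 now carries the former H10 and is double-bonded to N3, and C10 is a methylene end. C2 and N3 stay joined on both sides of the drawing, and the isopropyl group on C1 and the methyl groups on C5 and C6 stand on both sides as well.

What is open is the height of the climb and the place of the transition state on the way. Bond orders are Wiberg bond orders in the IAO basis. What follows is electronic energy at B3LYP-D3(BJ)/def2-SVP in the gas phase, with each barrier counted from the minimum at the reactant end of the path, wherever nothing else is named.

Along the path the atoms to look at are H10, C6 and C10: 24% into the stretch of the path in which the bonds change, the electronic energy at B3LYP-D3(BJ)/def2-SVP in the gas phase stands at 6.3 kcal/mol above the minimum at the reactant end of the path; H10-C6 is 1.87 Å long (bond order 0.10), H10-C10 is 1.13 Å long (0.84). Where does the transition state lie? The transition state comes at 55% of the stretch of the path in which the bonds change. How high does it stand? The climb comes out as a 10.2 kcal/mol barrier in electronic energy above the minimum at the reactant end of the path at B3LYP-D3(BJ)/def2-SVP in the gas phase, beside a 13.7 kcal/mol barrier in electronic energy above the minimum at the reactant end of the path at ωB97M-V/def2-TZVP//B3LYP-D3(BJ)/def2-SVP in the gas phase. How far have the forming and breaking bonds come there? The two forming and breaking bonds have made 41% of their change in bond order at the transition state, on average: by that measure (under 40% early, over 60% late) it is central; where it lies on the way, in per cent of the stretch, is another measure. Along the path the bonds change in one stage.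

At the saddle point the bonds to look at are again H10-C6 and H10-C10: 55% into the stretch of the path in which the bonds change, the electronic energy at B3LYP-D3(BJ)/def2-SVP in the gas phase stands at 10.2 kcal/mol above the minimum at the reactant end of the path; H10-C6 is 1.45 Å long (bond order 0.38), H10-C10 is 1.30 Å long (0.55). From the point at 55% of that stretch the energy has 30.7 kcal/mol yet to fall to the minimum at the product end of the path. The calculation gives a -20.5 kcal/mol reaction energy in electronic energy between the minima at the two ends of the path at B3LYP-D3(BJ)/def2-SVP in the gas phase.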